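`COC(=O)[C:9]1=[C:3](C(F)(F)F)[N:8](C)[C:4](=[O:6])[C:1]1=O>>COC(=O)[C:9](/[C:3](C(F)(F)F)=[N:8]/C)=[C:1]=O.[C-:4]#[O+:6]`

`COC(=O)[C:9]1=[C:3](c2ccccn2)[N:8](C)[C:4](=[O:6])[C:1]1=[O:5]>>COC(=O)[C:9](/[C:3](c1ccccn1)=[N:8]/C)=[C:1]=[O:5].[C-:4]#[O+:6]`

As drawn, from left to right, either reaction is a loss of carbon monoxide from a pyrrole-2,3-dione to an imidoylketene.

One swap between the two drawings: the group on C3 is a trifluoromethyl group in the trifluoromethyl member and a 2-pyridyl group, joined through the ring carbon next to the pyridine nitrogen, in the 2-pyridyl member. Everything else is identical. Each reactant is a five-membered ring. Going round it: N8, C4, C1, C9, C3. N8 carries a methyl group, C4 and C1 are adjacent carbonyl carbons, C9 carries the methyl ester, and C9 and C3 share the ring double bond. The bond changes are the same in both members. N8-C4 breaks and C4-C1 breaks, and no new bond is drawn. C4 leaves with O6 as carbon monoxide, and C4-O6 rises to a triple bond. In the opened chain, N8-C3 rises to a double bond, C9-C3 drops to a single bond, and C1-C9 rises to a double bond. Now the position of the changed group: it sits on C3, the atom whose two ring bonds change order, next to N8, the atom that gives up C4. C3 itself keeps all its neighbours. Products: carbon monoxide in both cases, plus an open-chain imidoylketene. In that ketene, C3 bears the changed group and the imine nitrogen N8 with its methyl group, and C9 bears the ester and the ketene carbon C1 with its oxygen.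

Both kinds of energy rest on the geometries computed at B3LYP-D3(BJ)/def2-SVP, and the harmonic frequencies are computed there too; both members' barriers are counted from the reactant at its lowest located minimum; the level B3LYP-D3(BJ)/def2-SVP and the gas phase apply to every barrier here; a gap is called only where it is larger than 1.0 kcal/mol; to get the zero-point-corrected energy, the harmonic vibrations' zero-point energy is added to the electronic energy.

The barriers in electronic energy are 43.3 kcal/mol for the trifluoromethyl member and 46.7 kcal/mol for the 2-pyridyl member; between the two lies a gap of 3.4 kcal/mol, the trifluoromethyl member being the lower.

In the zero-point-corrected energy one finds a barrier of 40.1 kcal/mol for the trifluoromethyl member and of 43.2 kcal/mol for the 2-pyridyl member; the trifluoromethyl member's is the lower by 3.1 kcal/mol.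

The trifluoromethyl member's barrier moves by -3.2 kcal/mol from electronic energy to the zero-point-corrected energy, the 2-pyridyl member's by -3.5 kcal/mol; the 2-pyridyl member's barrier less the trifluoromethyl member's makes a gap of +3.4 kcal/mol before the change and of +3.1 kcal/mol after, a move of 0.3 kcal/mol.

Across 202 counted pairs of 139 reactions in this class, the same change of the kind of energy moves a barrier by 3.4 kcal/mol in the median and a pair's gap by 0.1 kcal/mol, sizes without sign; eight of ten gaps move by 0.2 kcal/mol or less; where the gap is called in electronic energy, in 139 pairs, the order holds in the zero-point-corrected energy in 138, turns in none and is too close to call in 1; the count takes in this pair too.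

When a further pair of the class is taken up, the gap in electronic energy carries over to the zero-point-corrected energy as it is, within 0.2 kcal/mol in eight cases of ten; a single barrier is another matter: its median move, 3.4 kcal/mol, is at least twice the gap's, 0.1 kcal/mol; what is counted is what the change of the kind of energy does to a pair's gap, not the error of the harmonic treatment.

Worked on this pair: a move of 0.3 kcal/mol, beyond the allowance of 0.2 kcal/mol; the pair's order holds: the trifluoromethyl member has the lower barrier in electronic energy and in the zero-point-corrected energy.

How often such an estimate holds was counted on some computed cases of the class; for further cases it may hold less often.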